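The eye goes straight to the triple bond in `c1ccc([N+:9](=[CH2:2])[O-:1])cc1.N#CC[C:8]#[CH:6]>>N#CC[C:8]1=[CH:6][CH2:2][N:9](c2ccccc2)[O:1]1`. The forecaster thought that this straight unit would have to bend on the way to a ring.

The step drawn here, read from left to right, is a 1,3-dipolar cycloaddition of a nitrone to an alkyne. Partner A is `[CH2:2]=[N+:9]([O-:1])c1ccccc1`, which bears O1, C2 and N9, and partner B is `[CH:6]#[C:8]CC#N`, which bears C6 and C8. In partner A, C2 is doubly bonded to N9. N9 carries the positive charge and a phenyl ring, and O1 carries the negative charge. In partner B, C6 is the bare end of the triple bond and C8 bears the cyanomethyl group, with the cyano group one carbon further out. Two bonds form, C2-C6 and O1-C8, and they close a five-membered ring of O1, C8, C6, C2 and N9. C2-N9 drops to a single bond. C6-C8 is drawn triple on the left and double on the right.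

The forecaster reasoned that nitrogen would pyramidalize on the way and that the nitrone would lose its conjugation with the phenyl ring. It thought the cyanomethyl group would give only weak inductive help with no direct conjugation. From these costs the forecaster judged how high the barrier should be.

Next came the two forming bonds. The forecaster pictured the alkyne as somewhat electron-poor from the inductive pull of the nearby cyano group. It argued, mistakenly, that C2 should then be the more nucleophilic end of the nitrone, when that end is in fact the oxygen. It expected C2-C6 to be the shorter of the two forming bonds at the transition state and O1-C8 to lag.

Last came the look of the transition state. The forecaster pictured partial bonds still far from their final lengths and an alkyne that had clearly begun to bend. It concluded that the transition state should be central.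

Now to the calculation, beginning with its conventions for energy: unless the sentence names something else, read every energy as electronic energy at PBE0-D3(BJ)/def2-TZVP on geometries from B3LYP-D3(BJ)/def2-SVP in the gas phase and every barrier as measured from the complex of the two partners. Along the path the bonds change in one stage, with a single imaginary frequency of 402i cm-1 at the saddle point. How high that saddle point stands is the question a chemist asks before anything else. Across the methods tried, the barrier in electronic energy above the complex of the two partners in the gas phase, always with the saddle point and the minima on both sides as optimised at B3LYP-D3(BJ)/def2-SVP, comes to 10.8 kcal/mol at B3LYP-D3(BJ)/def2-SVP, 12.8 kcal/mol at B3LYP-D3(BJ)/def2-TZVP, 14.4 kcal/mol at M06-2X/6-311+G(d,p), 12.2 kcal/mol at M06-2X/6-31G(d) and 10.6 kcal/mol at PBE0-D3(BJ)/def2-TZVP. The blind forecast of 17.5 kcal/mol for the barrier in electronic energy above the complex of the two partners at PBE0-D3(BJ)/def2-TZVP//B3LYP-D3(BJ)/def2-SVP in the gas phase turned out 6.9 kcal/mol too high.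

Where does the energy at the saddle point go? Reaching that shape costs each partner something: the electronic distortion energy of partner A at B3LYP-D3(BJ)/def2-SVP in the gas phase, 8.9 kcal/mol, and that of partner B, 8.9 kcal/mol, are about the same. Set against those costs stands an electronic interaction energy of -16.8 kcal/mol between the two distorted partners at the transition state at B3LYP-D3(BJ)/def2-SVP in the gas phase. The orbitals of the two partners are the next thing to look at. Partner A has the HOMO of partner A at -6.2 eV at B3LYP-D3(BJ)/def2-SVP and the LUMO of partner A at -1.6 eV at B3LYP-D3(BJ)/def2-SVP. Partner B has the HOMO of partner B at -8.1 eV at B3LYP-D3(BJ)/def2-SVP and the LUMO of partner B at 0.0 eV at B3LYP-D3(BJ)/def2-SVP. Across the pair, the gap from the HOMO of partner B to the LUMO of partner A at B3LYP-D3(BJ)/def2-SVP, 6.5 eV, is larger than the gap from the HOMO of partner A to the LUMO of partner B at B3LYP-D3(BJ)/def2-SVP, 6.2 eV. For the whole step, from one end to the other, the calculation has a reaction energy that comes to -52.5 kcal/mol in electronic energy between the minima at the two ends of the path at PBE0-D3(BJ)/def2-TZVP//B3LYP-D3(BJ)/def2-SVP in the gas phase.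

Now the geometry of the two new bonds. For the carbon-carbon bond, the ring in the product holds a C2-C6 distance of 1.51 Å at the product end of the path, and the optimised saddle point has a C2-C6 distance of 2.20 Å at the transition state. The forecast of 2.17 Å for C2-C6 turned out 0.03 Å too short, which counts as a hit. For the carbon-oxygen bond, the ring holds an O1-C8 distance of 1.37 Å at the product end of the path, and the saddle point has an O1-C8 distance of 2.17 Å at the transition state. The forecast of 2.36 Å for O1-C8 turned out 0.19 Å too long.

Distances are one measure, and electron counts are another. For those, charges are IAO charges and bond orders are Wiberg bond orders in the IAO basis, at B3LYP-D3(BJ)/def2-SVP. The saddle point shows C2-C6 with a bond order of 0.34 at the transition state and O1-C8 with a bond order of 0.27. Among the bonds the partners bring with them, the same structure has C2-N9 with a bond order of 1.39, C6-C8 with a bond order of 2.53 and N9-O1 with a bond order of 1.23. Between the two molecules, partner A has given up 0.03 e of charge at the transition state, and partner B has taken up 0.03 e of charge at the transition state. Measured against the whole journey from the partners to the ring, C2-C6 has made 33% of its change in bond order at the transition state, and O1-C8 has made 25% of its change in bond order. The two forming bonds have made 29% of their change in bond order on average. The step has a synchronicity of 0.87 at the transition state. The blind forecast that the transition state would be central does not hold: the saddle point is early. With the geometries unchanged, a better level, ωB97M-V/def2-TZVP, gives this step a reaction energy of -49.5 kcal/mol.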